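What does the step `C[C:5](=[C:7]=[NH:9])[C:3](C)(O)[CH:6]=O>>[H]/[N:9]=[C:7]([CH:6]=O)/[C:5](C)=[C:3](/C)O` cost in energy, and what does its transition state look like?

The forecaster saw only the two structures, the list of bonds that change, the level and the medium; no number of the calculation reached it. The structures can be read directly. In the reactant, C6 is the formyl carbon and is bonded to C3. C3 also carries a methyl group and a hydroxyl group and is bonded to C5. C5 carries a methyl group and is doubly bonded to C7, which is doubly bonded to N9. In the product, C6 stands on C7. So C7-C6 forms and C3-C6 breaks, while C3-C5 rises to a double bond and C7-C5 drops to a single bond.

The forecaster reasoned that the shift should pass through a four-membered cyclic arrangement of C3, C5, C7 and C6, with C6 bridging the two ends. Two features should make the shift easier. The hydroxyl group on C3 should push electron density into the breaking bond, and the forecaster thought the central carbon C7 would readily accept C6. The formyl group should also be a good migrating group, since its carbonyl could accommodate charge during the bridging. The forecaster judged that a four-membered arrangement with a carbon moving between two carbons would be geometrically constrained. It expected that constraint to outweigh the help in the barrier. The forecaster expected C6 to sit roughly equidistant from C3 and C7. It reasoned that C3-C6 should be somewhat shorter than C7-C6, since breaking of the bond to the hydroxyl-bearing carbon should run slightly ahead of formation of the new one. The forecaster concluded that the symmetric bridging should keep the transition state near the middle of the path.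

Now the calculation. Barriers are counted from the minimum at the reactant end of the path; unless something else is named they are given in electronic energy, in the gas phase, at M06-2X/def2-TZVP//B3LYP-D3(BJ)/def2-SVP. The saddle point of the step has a single imaginary frequency of 795i cm-1, and the path has a single stage. The step has a barrier in electronic energy above the minimum at the reactant end of the path at M06-2X/def2-TZVP//B3LYP-D3(BJ)/def2-SVP in the gas phase that comes to 54.9 kcal/mol; the blind forecast of 36.0 kcal/mol for the barrier in electronic energy above the minimum at the reactant end of the path at M06-2X/def2-TZVP//B3LYP-D3(BJ)/def2-SVP in the gas phase was 18.9 kcal/mol too low. The overall change is a -17.0 kcal/mol reaction energy in electronic energy between the minima at the two ends of the path at M06-2X/def2-TZVP//B3LYP-D3(BJ)/def2-SVP in the gas phase.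

Next comes the geometry of the bridge. Along the bond that breaks, the path runs from C3-C6 at 1.53 Å at the reactant end of the path to C3-C6 at 1.92 Å at the transition state. The forecast of 2.05 Å for C3-C6 was 0.13 Å too long, which counts as a hit. The bond that forms shows C7-C6 at 1.93 Å, with C7-C6 at 1.51 Å at the product end of the path still to come. The blind forecast of 2.12 Å for C7-C6 at the transition state was 0.19 Å too long. C7-C6 at the transition state, 1.93 Å, and C3-C6, 1.92 Å, are about the same.

The remaining question is how far the bonds have come. The bond orders are of Wiberg's kind, in the IAO basis and the charges are IAO charges, at B3LYP-D3(BJ)/def2-SVP. The bridge shows a bond order of 0.45 for C7-C6 at the transition state and a bond order of 0.44 for C3-C6. Along the chain to nitrogen, the saddle point has a bond order of 1.17 for C3-C5, a bond order of 1.16 for C7-C5 and a bond order of 2.03 for C7-N9. Measured against the two ends of the path, C7-C6 stands at 44% of its change in bond order, and C3-C6 stands at 53% of its change in bond order. On average the two forming and breaking bonds stand at 48% of their change in bond order, with a synchronicity of 0.91 at the transition state. Along the path C3-C6 and C7-C6 change together. In the motion across the saddle point, C7-C6 makes up 45% of the stretching of the two forming and breaking bonds in the imaginary mode, and C3-C6 makes up 55% of the stretching of the two forming and breaking bonds in the imaginary mode. On where the saddle point stands along the path, the blind forecast that the transition state would be central holds: the transition state is central.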